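Bonds to make and break, by label, in `COC(=O)[N-:5][N+:2](C)=[CH2:7].C[CH:8]=[CH2:9]>>COC(=O)[N:5]1[N:2](C)[CH2:7][CH2:9][C@H:8]1C`: C7-C9 and N5-C8 are the new ones. As drawn, from left to right, this step is a 1,3-dipolar cycloaddition of an azomethine imine to an alkene.

The left side holds two molecules. One is the azomethine imine: N2 carries a methyl group and a formal plus charge and is doubly bonded to C7, a methylene end, while its other neighbour, N5, carries a formal minus charge and a methoxycarbonyl group. The other is propene, with C9 as its methylene end and C8 as the alkene carbon bearing the methyl group and one hydrogen. Nothing is lost outright on the way across: C7-N2 drops to a single bond, and C9-C8 drops to a single bond too. The right side is one neutral molecule, a saturated ring of five atoms, two adjacent nitrogens and three carbons. Starting at N5, the ring runs through N2, C7, C9 and C8, then closes back on N5. Neither nitrogen bears a formal charge there. C7 and C9 are both ring methylene carbons. C8 bears the methyl group and one hydrogen and is drawn as a stereocentre, and N5 has its methoxycarbonyl group as third substituent.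

Both levels are run on one set of geometries, from B3LYP-D3(BJ)/def2-SVP; reaction energies are differences between the separate, relaxed molecules of the two sides; all energies are electronic energies in the gas phase. The reaction energy of this step is -43.3 kcal/mol at B3LYP/def2-SVP, -50.8 kcal/mol at B3LYP-D3(BJ)/def2-SVP; the shift is -7.5 kcal/mol. For this class (238 counted steps), the shift has a median of -8.8 kcal/mol, eight of ten from -10.7 kcal/mol to -7.3 kcal/mol; among those counted, this step lies inside that span. Given a further step of the class, the class's rule gives that step's reaction energy at B3LYP-D3(BJ)/def2-SVP as the one at B3LYP/def2-SVP less 8.8 kcal/mol, usually to within 1.9 kcal/mol, that span's farthest reach from its median; the margin tells how well the one level can stand in for the other in this class, not how accurate either is. Worked on this step, -43.3 kcal/mol less 8.8 kcal/mol makes -52.1 kcal/mol, against -50.8 kcal/mol at B3LYP-D3(BJ)/def2-SVP; the two values lie 1.3 kcal/mol apart, inside the margin.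

How often such an estimate holds was counted on some computed cases of the class; for further cases it may hold less often.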